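Question: for the cycloaddition `Cl/[CH:7]=[CH:2]/[CH:8]=[CH2:6].COC(=O)[C:5](CO)=[CH2:4]>>COC(=O)[C@@:5]1(CO)[C@@H:7](Cl)[CH:2]=[CH:8][CH2:6][CH2:4]1`, how does the computed barrier differ among the levels applied to one set of optimised structures?

At the saddle point the reacting atoms C6, C8, C2, C7, C5 and C4 form a ring of six atoms, in the endo arrangement, with the diene in its s-cis shape. The diene `[CH2:6]=[CH:8]/[CH:2]=[CH:7]/Cl` carries chlorine on C7 and ends in the methylene carbon C6. The alkene `[CH2:4]=[C:5](CO)C(=O)OC` has a methylene carbon, C4, and a carbon, C5, that bears both the ester group and the hydroxymethyl group. Two bonds form: C6-C4 is a new bond and C7-C5 is a new bond. Inside the diene, C6-C8 drops to a single bond and C2-C7 drops to a single bond, while C8-C2 rises to a double bond. In the alkene, C4-C5 drops to a single bond. The product `COC(=O)[C@:5]1(CO)[CH2:4][CH2:6][CH:8]=[CH:2][C@@H:7]1Cl` is a cyclohexene in which C5 and the chlorine-bearing C7 are neighbours.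

The saddle point and the minima on both sides were optimised at B3LYP-D3(BJ)/def2-SVP in the gas phase; every other level is a single point on those structures. How high is the barrier at the level of the geometries? What does each of the other levels give? By how much does each differ from the starting value?

A convention is needed for the energies: unless something else is named, an energy here is an electronic energy at B3LYP-D3(BJ)/def2-SVP in the gas phase, and a barrier is counted from the separated molecules. For the climb from the two molecules to the saddle point, the calculation finds a barrier in electronic energy above the separated molecules at B3LYP-D3(BJ)/def2-SVP in the gas phase that comes to 7.3 kcal/mol. The same functional name with another basis set comes next, with a barrier in electronic energy above the separated molecules at B3LYP/6-31G(d)//B3LYP-D3(BJ)/def2-SVP in the gas phase that comes to 20.9 kcal/mol. The third level yields a barrier in electronic energy above the separated molecules at PBE0-D3(BJ)/def2-TZVP//B3LYP-D3(BJ)/def2-SVP in the gas phase that comes to 11.5 kcal/mol. The fourth has a barrier in electronic energy above the separated molecules at ωB97M-V/def2-TZVP//B3LYP-D3(BJ)/def2-SVP in the gas phase that comes to 17.4 kcal/mol. The fifth ends the series with a barrier in electronic energy above the separated molecules at ωB97X-D/6-311+G(d,p)//B3LYP-D3(BJ)/def2-SVP in the gas phase that comes to 15.7 kcal/mol.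

Now the reaction energies, in the same order. At the level of the geometries the ring closure has a reaction energy in electronic energy between the separate, relaxed molecules of the two sides at B3LYP-D3(BJ)/def2-SVP in the gas phase that comes to -46.6 kcal/mol. Next stands a reaction energy in electronic energy between the separate, relaxed molecules of the two sides at B3LYP/6-31G(d)//B3LYP-D3(BJ)/def2-SVP in the gas phase that comes to -33.4 kcal/mol. Then comes a reaction energy in electronic energy between the separate, relaxed molecules of the two sides at PBE0-D3(BJ)/def2-TZVP//B3LYP-D3(BJ)/def2-SVP in the gas phase that comes to -46.9 kcal/mol. The fourth level gives a reaction energy in electronic energy between the separate, relaxed molecules of the two sides at ωB97M-V/def2-TZVP//B3LYP-D3(BJ)/def2-SVP in the gas phase that comes to -46.0 kcal/mol. The fifth gives a reaction energy in electronic energy between the separate, relaxed molecules of the two sides at ωB97X-D/6-311+G(d,p)//B3LYP-D3(BJ)/def2-SVP in the gas phase that comes to -47.2 kcal/mol.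

The shifts of the barrier remain, again in this order. In electronic energy in the gas phase, the change from B3LYP-D3(BJ)/def2-SVP to B3LYP/6-31G(d)//B3LYP-D3(BJ)/def2-SVP raises the barrier, counted from the separated molecules, by 13.6 kcal/mol. In electronic energy in the gas phase, the change from B3LYP-D3(BJ)/def2-SVP to PBE0-D3(BJ)/def2-TZVP//B3LYP-D3(BJ)/def2-SVP raises the barrier, counted from the separated molecules, by 4.1 kcal/mol. In electronic energy in the gas phase, the change from B3LYP-D3(BJ)/def2-SVP to ωB97M-V/def2-TZVP//B3LYP-D3(BJ)/def2-SVP raises the barrier, counted from the separated molecules, by 10.0 kcal/mol. In electronic energy in the gas phase, the change from B3LYP-D3(BJ)/def2-SVP to ωB97X-D/6-311+G(d,p)//B3LYP-D3(BJ)/def2-SVP raises the barrier, counted from the separated molecules, by 8.4 kcal/mol.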